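The bonds to be made and broken stand in this reaction: `CN[CH:5]([OH:1])[CH2:9][CH:2]=[O:8]>>[OH:8][CH:2]=[CH2:9].CN[CH:5]=[O:1]`. A hydrogen-oxygen bond forms, a carbon-carbon bond breaks, a hydrogen-oxygen bond breaks, a carbon-carbon single bond becomes a double bond, a carbon-oxygen single bond becomes a double bond and a carbon-oxygen double bond becomes a single bond: this step and the other members of its class, steps that start from one molecule, taken from two public data sets and computed anew, share this pattern of bonds. Membership goes by the changing bonds and by which of them share an atom, not by what else the molecule bears; the largest member has 10 non-hydrogen atoms.

The one bond to be made is O8-H1, and the two to be broken are O1-H1 and C9-C5. The reactant is a single open chain of three carbons with an oxygen at each end of the reacting stretch. At one end stands C5, which carries a hydroxyl group, made up of O1 and its hydrogen H1, a methylamino group and one hydrogen of its own. The nitrogen of that group bears a methyl group and one hydrogen. In the middle, C9 is a methylene group bonded to both C5 and C2. At the other end, C2 is an aldehyde carbon with one hydrogen and a double bond to O8. Along the chain, O1 is linked to O8 through C5, C9 and C2. At the saddle point the reacting atoms O1, H1, O8, C2, C9 and C5 form a ring of six atoms. C5-O1 rises to a double bond, C2-C9 rises to a double bond, and C2-O8 drops to a single bond. Two molecules result: an enol, whose O8 now bears the former H1 and whose C9 is a methylene end, and a formamide, whose C5 is a carbonyl carbon bearing the methylamino group.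

The geometries come from B3LYP-D3(BJ)/def2-SVP; the barriers, electronic energies in the gas phase, count from the minimum at the reactant end of the path. This step's barrier reads 17.4 kcal/mol at B3LYP-D3(BJ)/def2-SVP and 23.6 kcal/mol at ωB97M-V/def2-TZVP, a move by +6.2 kcal/mol. In its class, 36 steps computed alike, the same change comes to +6.0 kcal/mol in the median and to between +4.0 kcal/mol and +7.6 kcal/mol in eight of ten: this step lies inside that span. The barrier at ωB97M-V/def2-TZVP of a next step computed alike is estimated by its barrier at B3LYP-D3(BJ)/def2-SVP with the class's median added, give or take 2.0 kcal/mol: eight of ten or more of the counted steps lay inside. Taken as it is, this step's barrier at B3LYP-D3(BJ)/def2-SVP misses the one at ωB97M-V/def2-TZVP by 6.2 kcal/mol; adding the median gives 23.4 kcal/mol and leaves 0.2 kcal/mol: within the allowance. This step is itself among the 36 steps counted.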